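`C/[C:6]([CH3:4])=[C:1](\c1ccccn1)[CH:8]=[O:3]`

You have one bond to make, H4-O3, and one to break, H4-C4, in this step: `C/[C:6]([CH3:4])=[C:1](\c1ccccn1)[CH:8]=[O:3]>>C[C:6](=[CH2:4])/[C:1](c1ccccn1)=[CH:8]\[OH:3]`.

As drawn, from left to right, this step is a [1,5] sigmatropic shift of hydrogen from a methyl group, cis to the carbonyl group, to the oxygen of an enone or enal, giving a dienol.

What do you have on the left? An enal. C8 is the aldehyde carbon, carrying O3 and one hydrogen of its own, and it is joined to C1, which is double-bonded to C6. C1 also bears a pyridine ring, attached through the ring carbon next to the nitrogen. C6 bears two methyl groups: the one labelled C4 supplies H4, and the other has no label. What sits on O3 in the reactant? Only C8: it is the carbonyl oxygen and has no hydrogen.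

What do you have on the right? A dienol. H4 passes from C4 to O3, which gives a hydroxyl group on C8 and leaves C4 as a methylene end with two hydrogens. Where do the double bonds go? C4-C6 rises to a double bond, and C6-C1 drops to a single bond. C1-C8 rises to a double bond, and C8-O3 drops to a single bond.

By reaction energy is meant the difference between the reactant and the product, each at its lowest located minimum; the two levels differ in how the energy is computed, not in the structures: the geometries are those of B3LYP-D3(BJ)/def2-SVP; the comparison is of electronic energies in the gas phase. From M06-2X/def2-TZVP to ωB97M-V/def2-TZVP this step's reaction energy goes from 4.0 kcal/mol to 5.7 kcal/mol, a shift of +1.7 kcal/mol. Over 153 counted steps of this class, the shift has a median of +1.8 kcal/mol, eight of ten from +1.5 kcal/mol to +2.0 kcal/mol; this step is among those counted and lies inside that span. As to a further step of the class, the reaction energy at ωB97M-V/def2-TZVP is estimated as the one at M06-2X/def2-TZVP plus 1.8 kcal/mol, give or take 0.3 kcal/mol, as far as that span reaches from the median; it is the shift's spread that the margin measures: how near either level comes to the true value is another matter. On this step: 4.0 kcal/mol plus 1.8 kcal/mol gives 5.8 kcal/mol; at ωB97M-V/def2-TZVP the calculation gives 5.7 kcal/mol; the difference, 0.1 kcal/mol, is inside the margin.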